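`C[C:2]1([CH2:4]N)C[N:1]1[CH:6]=[CH2:5]`

Student: How far does the barrier of this hydrogen shift depend on the level at which it is evaluated?

Tutor: Start with the ring in which the bonds change. At the saddle point the reacting atoms N1, C2, C4, H4, C5 and C6 form a ring of six. Read the step from the reactant `C[C:2]1([CH2:4]N)C[N:1]1[CH:6]=[CH2:5]`. N1 belongs to a three-membered ring with C2, and it carries the vinyl group made of C6 and C5. C2 also carries a methyl group and C4, and C4 holds an amino group and H4. In the product `C/[C:2](C/[N:1]=[CH:6]/[CH3:5])=[CH:4]\N` the hydrogen sits on the former vinyl end. One bond, C5-H4, forms. Two bonds break: C4-H4 is lost, and C2-N1 breaks, which opens the small ring. Around these changes C2-C4 rises to a double bond, C6-N1 rises to a double bond, and C5-C6 drops to a single bond.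

Now the open questions. How high is the climb to this saddle point? What does each of the other levels give for it on the same set of optimised structures? To speak of energies we need a convention: unless something else is named, an energy here is an electronic energy at B3LYP-D3(BJ)/def2-SVP in the gas phase, and a barrier is counted from the minimum at the reactant end of the path.

For the geometry's own level the result is a barrier in electronic energy above the minimum at the reactant end of the path at B3LYP-D3(BJ)/def2-SVP in the gas phase that comes to 38.3 kcal/mol, and across the step stands a -22.0 kcal/mol reaction energy in electronic energy between the minima at the two ends of the path at B3LYP-D3(BJ)/def2-SVP in the gas phase.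

Next, take away the dispersion term and keep the basis set. The single points yield a barrier in electronic energy above the minimum at the reactant end of the path at B3LYP/def2-SVP//B3LYP-D3(BJ)/def2-SVP in the gas phase that comes to 39.1 kcal/mol. As for the shift, set against B3LYP-D3(BJ)/def2-SVP, B3LYP/def2-SVP//B3LYP-D3(BJ)/def2-SVP moves the barrier, counted from the minimum at the reactant end of the path, by 0.8 kcal/mol, which counts as about the same, both in electronic energy in the gas phase.

Then come the two levels with the other basis set. One of them has a barrier in electronic energy above the minimum at the reactant end of the path at M06-2X/def2-TZVP//B3LYP-D3(BJ)/def2-SVP in the gas phase that comes to 45.3 kcal/mol, beside a -18.2 kcal/mol reaction energy in electronic energy between the minima at the two ends of the path at M06-2X/def2-TZVP//B3LYP-D3(BJ)/def2-SVP in the gas phase. Set against B3LYP-D3(BJ)/def2-SVP, M06-2X/def2-TZVP//B3LYP-D3(BJ)/def2-SVP raises the barrier, counted from the minimum at the reactant end of the path, by 7.1 kcal/mol, both in electronic energy in the gas phase.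

What does the remaining level say? Its answer is a barrier in electronic energy above the minimum at the reactant end of the path at ωB97M-V/def2-TZVP//B3LYP-D3(BJ)/def2-SVP in the gas phase that comes to 43.5 kcal/mol. Set against B3LYP-D3(BJ)/def2-SVP, ωB97M-V/def2-TZVP//B3LYP-D3(BJ)/def2-SVP raises the barrier, counted from the minimum at the reactant end of the path, by 5.3 kcal/mol, both in electronic energy in the gas phase.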